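Look at what sits at the reacting atoms in `OC[C:3]#[C:2][CH2:5][O:4][CH:1]=[CH2:9]>>OC[C:3]([CH2:9][CH:1]=[O:4])=[C:2]=[CH2:5]`: O4 carries a vinyl group, made of C1 and C9, and the methylene carbon C5, and C5 is bonded to the alkyne carbon C2. The step drawn here, read from left to right, is a propargyl Claisen-type [3,3]-sigmatropic rearrangement to an allene. What is the molecule on the left? It is an open-chain vinyl ether with an alkyne in its chain, and the other alkyne carbon, C3, bears a hydroxymethyl group. What is the molecule on the right? It is an allene, with C3, C2 and C5 in a row, and C5 is a methylene end. C3 also bears a side chain in which the methylene carbon C9 links it to the aldehyde carbon C1. Which bonds are new, and which are gone? C9-C3 forms and O4-C5 breaks. C1-O4 rises to a double bond, C5-C2 rises to a double bond, and C9-C1 drops to a single bond. You read C2-C3 as a triple bond on the left and a double bond on the right. All energies are electronic energies in the gas phase; the geometries come from B3LYP-D3(BJ)/def2-SVP and stay the same at both levels; each reaction energy is taken between the reactant and the product, each at its lowest located minimum. From M06-2X/def2-TZVP to ωB97M-V/def2-TZVP this step's reaction energy goes from -20.8 kcal/mol to -23.8 kcal/mol, a shift of -3.0 kcal/mol. Among the 197 steps counted for this class, the median shift is -3.1 kcal/mol and eight of ten fall between -3.8 kcal/mol and -2.7 kcal/mol; this step is among those counted and lies inside that span. With a further step of this class in hand, take 3.1 kcal/mol off the value at M06-2X/def2-TZVP, and the result estimates that step's reaction energy at ωB97M-V/def2-TZVP, usually to within 0.7 kcal/mol, as far as that span reaches from the median; it is the shift's spread that the margin measures: how near either level comes to the true value is another matter. For this step the rule yields -20.8 kcal/mol less 3.1 kcal/mol, that is -23.9 kcal/mol; at ωB97M-V/def2-TZVP the calculation gives -23.8 kcal/mol, 0.1 kcal/mol away, inside the margin.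

How often such an estimate holds was counted on some computed cases of the class; for further cases it may hold less often.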